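`C[C:1](=[S:8])[O:4][c:9]1ccccc1C1OCCO1>>C[C:1]([S:8][c:9]1ccccc1C1OCCO1)=[O:4]`

`C[C:1](=[S:8])[O:4][c:9]1ccccc1Oc1ccccc1>>C[C:1]([S:8][c:9]1ccccc1Oc1ccccc1)=[O:4]`

The two reactions shown share their class: either one, taken from left to right as drawn, is a 1,3 shift of an aryl group from oxygen to sulfur in O-aryl thiono compounds.

The single change between the two structures is one substituent on the benzene ring that holds C9. The 1,3-dioxolan-2-yl member carries there a five-membered ring of three carbon and two oxygen atoms, attached through the carbon that lies between the two ring oxygens. The phenoxy member carries there an oxygen atom that bears a second benzene ring.

On the left-hand side of each reaction stands a molecule in which C1 bears a methyl group, is joined to S8 by a double bond and to O4 by a single bond, while O4 is attached to the ring carbon C9. On the right-hand side stands an isomer of it, with S8 attached to C9 and with O4 as the doubly bonded atom on C1.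

The bond changes are the same for both members. C9-S8 forms and C9-O4 breaks. O4-C1 rises to a double bond, and C1-S8 drops to a single bond.

The changed group stands on none of the atoms whose bonds change. It is attached to the ring carbon directly bonded to C9, which places it next to a reacting atom on both sides of each reaction. C9 lies between that ring carbon and O4 on the left-hand side, and between that ring carbon and S8 on the right-hand side.

At neither level is a structure relaxed again: reactants and products stand as optimised at B3LYP-D3(BJ)/def2-SVP; lower means more negative or less positive, and a lower member is named only where the two differ by more than 1.0 kcal/mol; only the level changes; the reaction energies stay electronic and in the gas phase; both reaction energies are defined alike: the difference between the reactant and the product, each at its lowest located minimum, with the left-hand side subtracted.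

The reaction energies at B3LYP-D3(BJ)/def2-SVP are -10.0 kcal/mol (the 1,3-dioxolan-2-yl member) and -11.9 kcal/mol (the phenoxy member); the phenoxy member's reaction energy is the lower of the two, by 1.9 kcal/mol.

The 1,3-dioxolan-2-yl member's reaction energy at B3LYP-D3(BJ)/def2-TZVP amounts to -12.5 kcal/mol, the phenoxy member's to -14.4 kcal/mol, so that the phenoxy member lies 1.9 kcal/mol lower.

Subtracting the 1,3-dioxolan-2-yl member's reaction energy from the phenoxy member's gives the energy of a formal exchange: the phenoxy member's reaction forwards, the 1,3-dioxolan-2-yl member's backwards.

The 1,3-dioxolan-2-yl member's reaction energy shifts by -2.5 kcal/mol between B3LYP-D3(BJ)/def2-SVP and B3LYP-D3(BJ)/def2-TZVP; the phenoxy member's shifts by -2.5 kcal/mol: the difference stays at -1.9 kcal/mol, the same to the tenth.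

Within the class (160 counted pairs from 145 reactions), a pair's difference changes by a median of 0.1 kcal/mol, against 2.4 kcal/mol for a reaction energy alone, both as sizes; in eight pairs out of ten the change is 0.4 kcal/mol or less; for the 60 pairs that can be ranked at B3LYP-D3(BJ)/def2-SVP, the ranking at B3LYP-D3(BJ)/def2-TZVP is the same in 51, reversed in none and too close to call in 9; this pair is one of the pairs counted for the class.

Looking ahead to the next pair of this class, take the difference at B3LYP-D3(BJ)/def2-TZVP to be its value at B3LYP-D3(BJ)/def2-SVP: within 0.4 kcal/mol of that value eight times out of ten; the lower member stays the lower in 51 of 60 pairs that can be ranked; one reaction energy alone shifts by 2.4 kcal/mol in the median, at least double the 0.1 kcal/mol of a difference; whether either level is right in itself, these counts do not say.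

The rule holds exactly here: the difference is the same to the tenth at both settings; and the phenoxy member keeps the lower reaction energy from B3LYP-D3(BJ)/def2-SVP to B3LYP-D3(BJ)/def2-TZVP.

How often such an estimate holds was counted on some computed cases of the class; for further cases it may hold less often.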